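Bonds to make and break, by atom label, as drawn: `C[C:2]1=[C:8](C(=O)C(F)(F)F)[O:4][C:3](=[O:7])[C:5]1=[O:9]>>C[C:2]([C:8](C(=O)C(F)(F)F)=[O:4])=[C:5]=[O:9].[C-:3]#[O+:7]`. As drawn, from left to right, this step is a loss of carbon monoxide from a furan-2,3-dione to an alpha-oxoketene. Two bonds break: O4-C3 and C3-C5. No pair of atoms is newly joined; what is new on the product side are multiple bonds between atoms that were already neighbours. O4-C8 rises to a double bond, C5-C2 rises to a double bond, and C2-C8 drops to a single bond. C3-O7, a carbonyl double bond on the left, is the triple bond of carbon monoxide on the right, where the drawing puts a formal negative charge on C3 and a formal positive charge on O7. The reactant is a five-membered ring holding one oxygen, O4, and two adjacent ring carbonyls, at C3 and at C5. C2 bears a methyl group, and C8 bears a carbonyl carbon that carries a trifluoromethyl group. The other product is an open chain: a ketene with C5 as its central carbon and O9 as its oxygen, and on C2 a ketone carbonyl, C8 with O4, directly bonded to the carbonyl of that trifluoromethyl side. Electronic energies in the gas phase are used throughout; a reaction energy is the difference between the separate, relaxed molecules of the two sides; the geometries come from B3LYP-D3(BJ)/def2-SVP and stay the same at both levels. At B3LYP-D3(BJ)/def2-SVP this step's reaction energy is 18.5 kcal/mol; at ωB97M-V/def2-TZVP it is 11.3 kcal/mol: a shift of -7.2 kcal/mol. Over 350 counted steps of this class, the median shift is -8.0 kcal/mol, with eight of ten between -8.7 kcal/mol and -6.3 kcal/mol; this step is among those counted and lies inside that span. Given a further step of the class, take 8.0 kcal/mol off its reaction energy at B3LYP-D3(BJ)/def2-SVP to estimate the one at ωB97M-V/def2-TZVP; the margin is 1.7 kcal/mol, as far as that span reaches from the median; that margin is on the change of level alone. This step by the rule: 18.5 kcal/mol less 8.0 kcal/mol comes to 10.5 kcal/mol; the calculation at ωB97M-V/def2-TZVP has 11.3 kcal/mol, 0.8 kcal/mol away, inside the margin.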